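`CO[B:7](OC)[CH2:1][CH:6]=[CH2:9].FC(F)C[CH:4]=[O:5]`

In this case boron, B7, carries two methoxy groups and the allyl chain, which is attached through C1 and runs on through C6 to the terminal alkene carbon C9. In the partner, C4 bears O5 and a methylene group, and that methylene group leads to a carbon with two fluorine atoms. The step is written `CO[B:7](OC)[CH2:1][CH:6]=[CH2:9].FC(F)C[CH:4]=[O:5]>>CO[B:7](OC)[O:5][C@@H:4](CC(F)F)[CH2:9][CH:6]=[CH2:1]`. As drawn, from left to right, this step is an allylboration of an aldehyde. Two bonds form, C9-C4 and B7-O5, and C1-B7 breaks. On the drawing C9-C6 drops to a single bond, C6-C1 rises to a double bond and O5-C4 drops to a single bond. The reacting atoms B7, C1, C6, C9, C4 and O5 make up a ring of six atoms.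

The forecaster reasoned that the two methoxy groups on B7 should blunt the Lewis acidity of boron and raise the barrier. It reasoned that the fluorinated chain should make C4 more electrophilic and partly offset the effect of the methoxy groups. The forecaster thought that C9-C4 would change before C1-B7 because boron would release C1 only once O5 had taken over its coordination. The forecaster expected a strongly exothermic step, and it reasoned that such a step should reach its transition state early. The forecaster assumed one transition state and no intermediate, so the path should run in one stage.

For the energies that come next, unless something else is named, an energy here is an electronic energy at B3LYP-D3(BJ)/def2-SVP in the gas phase, and a barrier is counted from the complex of the two partners. Likewise, by bond order is meant the Wiberg bond order in the IAO basis. Consider B7 and its two neighbours, O5 and C1, along with the pair C9 and C4. At 1% of the stretch of the path in which the bonds change the electronic energy at B3LYP-D3(BJ)/def2-SVP in the gas phase is 4.7 kcal/mol above the complex of the two partners, with C9-C4 at 2.82 Å (bond order 0.04), B7-O5 at 2.34 Å (0.11), C1-B7 at 1.60 Å (0.92).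

Where does the transition state lie? The transition state comes at 46% of the stretch of the path in which the bonds change. The blind forecast that the transition state would be early holds: the three forming and breaking bonds have made 33% of their change in bond order at the transition state, on average: by that measure (under 40% early, over 60% late) it is early; where it lies on the way, in per cent of the stretch, is another measure.

How high is the saddle point? The calculation gives a 14.5 kcal/mol barrier in electronic energy above the complex of the two partners at ωB97M-V/def2-TZVP//B3LYP-D3(BJ)/def2-SVP in the gas phase. Beside it stands a 12.4 kcal/mol barrier in electronic energy above the complex of the two partners at B3LYP-D3(BJ)/def2-SVP in the gas phase. The blind forecast of 15.0 kcal/mol for the barrier in electronic energy above the complex of the two partners at B3LYP-D3(BJ)/def2-SVP in the gas phase was 2.6 kcal/mol too high.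

Do B7-O5 and C1-B7 change together or one after the other? Along the path C1-B7 lags behind B7-O5. On the sequence of the carbon-carbon pair and the bond to C1, the blind forecast that C9-C4 would change before C1-B7 along the path stays open: the calculation does not settle it.

Next look at C9 and C4, then at B7. At 50% of the stretch of the path in which the bonds change the electronic energy at B3LYP-D3(BJ)/def2-SVP in the gas phase is 12.3 kcal/mol above the complex of the two partners, with C9-C4 at 2.28 Å (bond order 0.30), B7-O5 at 1.61 Å (0.63), C1-B7 at 1.73 Å (0.69). At 50% of that stretch the path is not yet at its end: the energy there lies 47.2 kcal/mol above the minimum at the product end of the path. Computed for the step is a -34.9 kcal/mol reaction energy in electronic energy between the minima at the two ends of the path at B3LYP-D3(BJ)/def2-SVP in the gas phase. The blind forecast that the path would run in one stage holds: the path has a single stage.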